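Which bonds are made and broken in the step `[CH:5]#[N+:9][S-:3].c1coc([C:1]2=[CH:7]CCCC2)n1>>c1coc([C@@:1]23CCCC[C@@H:7]2[CH:5]=[N:9][S:3]3)n1`, and what barrier stands in its way?

The step drawn here, read from left to right, is a 1,3-dipolar cycloaddition of a nitrile sulfide to an alkene.

The bonds to be made are C5-C7 and S3-C1, and no bond on the drawn structures breaks outright. C5-N9 goes from a triple bond to a double bond, and C7-C1 drops to a single bond.

The nitrile sulfide `[CH:5]#[N+:9][S-:3]` is a chain of three heavy atoms: C5 carries one hydrogen and is triply bonded to N9, and N9 is singly bonded to S3. N9 bears the formal positive charge and S3 the formal negative charge. The alkene `[CH:7]1=[C:1](c2ncco2)CCCC1` is a cyclohexene with its double bond between C1 and C7. C1 carries no hydrogen: its neighbours are C7, a ring methylene group and an oxazole ring, attached through the oxazole carbon that lies between the ring oxygen and the ring nitrogen. C7 carries one hydrogen, and its other neighbour is a ring methylene group. Four methylene groups complete the six-membered carbon ring. The new bonds therefore join the hydrogen-bearing carbon C5 to the hydrogen-bearing carbon C7, and the sulfur S3 to the oxazole-bearing carbon C1.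

New in the product is a five-membered ring of C1, C7, C5, N9 and S3, fused to the six-membered carbon ring along C7-C1 and holding a double bond between C5 and N9. The formal charges are gone. C1 now bears S3, C7 now bears C5, and both are drawn as defined stereocentres.

Barriers from the separated molecules, in electronic energy, in the gas phase, on geometries optimised at B3LYP-D3(BJ)/def2-SVP. +2.9 kcal/mol: by so much this step's barrier moves from B3LYP-D3(BJ)/def2-SVP, 4.9 kcal/mol, to B3LYP-D3(BJ)/def2-TZVP, 7.8 kcal/mol. Eight of ten of the 453 steps of its class computed alike show a move between +2.2 kcal/mol and +4.1 kcal/mol, with a median of +3.0 kcal/mol: this step lies inside that span. The barrier at B3LYP-D3(BJ)/def2-SVP with the class's median added came within 1.1 kcal/mol of the barrier at B3LYP-D3(BJ)/def2-TZVP in eight of ten or more of these steps: allow for as much on a next step of the class. For this step the sum is 7.9 kcal/mol and the barrier at B3LYP-D3(BJ)/def2-TZVP 7.8 kcal/mol: 0.1 kcal/mol apart, within the allowance.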